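`Br[c:10]1c[cH:5][cH:7][cH:6][c:12]1[O:1][CH2:2][CH:4]=[CH2:3]`

On the ring of the reactant, C12 carries the ether oxygen O1, its neighbour C10 carries the bromine, and its other neighbour C6 carries a hydrogen. The step as drawn: `Br[c:10]1c[cH:5][cH:7][cH:6][c:12]1[O:1][CH2:2][CH:4]=[CH2:3]>>Br[C:10]1=C[CH:5]=[CH:7][C@@H:6]([CH2:3][CH:4]=[CH2:2])[C:12]1=[O:1]`. As drawn, from left to right, this step is a Claisen-type [3,3]-sigmatropic rearrangement of an allyl vinyl or allyl aryl ether, sulfide or amine.

Note to self on the chain: from O1 it runs to the methylene C2, then to C4, which bears one hydrogen, then to the terminal methylene C3, with the double bond between C4 and C3. The reactant is an allyl aryl ether with the bromine ortho to the ether oxygen, and C6 is the other ortho carbon.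

One bond forms and one breaks. C6-C3 forms, joining the terminal methylene to the ring. O1-C2 breaks, parting the oxygen from the chain. The remaining changes can be read off the drawing. In the chain, C4-C3 drops to a single bond and C2-C4 rises to a double bond. At the oxygen, C12-O1 rises to a double bond. In the ring, C6-C12, C12-C10 and C6-C7 each drop to a single bond, and C7-C5 rises to a double bond.

At the saddle point, six of the nine labelled atoms, O1, C2, C4, C3, C6 and C12, form a ring with a chair shape; C6-C7, C7-C5 and C12-C10 lie outside it.

The product is a ring ketone with C12 as its carbonyl carbon. C6 is now a tetrahedral ring carbon bearing a hydrogen and the allyl group, attached through C3 and drawn with one configuration. C2 is now the terminal methylene of that allyl group, and C10 still bears the bromine.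

Barriers from the reactant at its lowest located minimum, in electronic energy, in the gas phase, on geometries optimised at B3LYP-D3(BJ)/def2-SVP. 37.3 kcal/mol at B3LYP/def2-SVP, 32.7 kcal/mol at B3LYP-D3(BJ)/def2-SVP: this step's barrier moves by -4.6 kcal/mol between the two. That move has a median of -3.3 kcal/mol in its class (2,091 steps computed alike) and runs from -5.2 kcal/mol to -1.6 kcal/mol in eight of ten: this step lies inside that span. Add the class's median to a barrier at B3LYP/def2-SVP: in eight of ten or more of these steps the sum lay within 1.9 kcal/mol of the barrier at B3LYP-D3(BJ)/def2-SVP; on a next step of the class allow for as much. Tried on this step: 34.0 kcal/mol expected, 32.7 kcal/mol found at B3LYP-D3(BJ)/def2-SVP: off by 1.3 kcal/mol, inside the allowance.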